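Question: follow the addition of `[CH:7]#[C:1]Br` to `[CH2:5]=[N+:9](C)[N-:4]C(=O)C(F)(F)F` along its computed path and say where the transition state lies, how high it is, and how the two new bonds stand at each stage.

Two bonds have to be made: C5-C1 forms and N4-C7 forms. No bond of the drawn structures is cut outright. Two others change their drawn order: C5-N9 drops to a single bond, and C1-C7, the triple bond of the alkyne, drops to a double bond. With labels the step is `C[N+:9](=[CH2:5])[N-:4]C(=O)C(F)(F)F.Br[C:1]#[CH:7]>>C[N:9]1[CH2:5][C:1](Br)=[CH:7][N:4]1C(=O)C(F)(F)F`.

The structures say the following. In `C[N+:9](=[CH2:5])[N-:4]C(=O)C(F)(F)F` the methylene carbon C5 is doubly bonded to N9, which carries a methyl group and the formal positive charge. N9 is bonded to N4, which carries the formal negative charge and the trifluoroacetyl group. The three atoms C5, N9 and N4 are thus a chain whose two ends are the atoms that bond to the alkyne. In `Br[C:1]#[CH:7]` the carbon C1 bears the bromine and C7 bears the hydrogen. C5 goes to C1 and N4 goes to C7, so a ring closes. The product `CN1CC(Br)=CN1C(=O)C(F)(F)F` holds a five-membered ring, with the bromine on the ring double bond next to the methylene group, and both formal charges are gone.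

Three things are open. Does the path pass through an intermediate? Where on it does the transition state lie, and how high? How do the two new bonds stand as the ring closes?

Two conventions come before any number: bond orders are Wiberg bond orders in the IAO basis, and the level is B3LYP-D3(BJ)/def2-SVP in the gas phase and the energies are given in electronic energy, unless something else is named; a barrier is counted from the complex of the two partners.

As to the form of the path, the path runs in one stage.

The place to look on the climb is the pair of gaps between the ends of the chain and the two alkyne carbons: at 25% of the stretch of the path in which the bonds change the electronic energy at B3LYP-D3(BJ)/def2-SVP in the gas phase is 9.7 kcal/mol above the complex of the two partners, with C5-C1 at 2.34 Å (bond order 0.21), N4-C7 at 2.39 Å (0.18).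

The top is the next thing to find, and the transition state comes at 32% of the stretch of the path in which the bonds change. Judged by how far the bond changes have come, the transition state is early. For its height the calculation gives a barrier of 10.1 kcal/mol in electronic energy above the complex of the two partners at B3LYP-D3(BJ)/def2-SVP in the gas phase. A single-point energy on the same geometry yields a barrier of 13.7 kcal/mol in electronic energy above the complex of the two partners at ωB97M-V/def2-TZVP//B3LYP-D3(BJ)/def2-SVP in the gas phase.

Beyond the top, each new bond can be followed by the place where its own change is at its midpoint. In the calculation C5-C1 reaches half of its change at 44% of the stretch of the path in which the bonds change, and N4-C7 reaches half of its change at 60% of that stretch.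

What remains is the product end, where the same two distances are now ring bonds to be read against the energy: at 98% of the stretch of the path in which the bonds change the electronic energy at B3LYP-D3(BJ)/def2-SVP in the gas phase is 39.2 kcal/mol below the complex of the two partners, with C5-C1 at 1.52 Å (bond order 0.98), N4-C7 at 1.58 Å (0.96).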